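Take the bonds to be made and broken in `OC/[CH:1]=[CH:2]/COC/[CH:4]=[CH:7]/[CH:3]=[CH2:5]>>OC[C@H:1]1[CH2:5][CH:3]=[CH:7][C@@H:4]2COC[C@@H:2]21`, and start with C5-C1 and C4-C2, which are absent on the left and present on the right. The step drawn here, read from left to right, is an intramolecular Diels-Alder reaction.

What is the molecule on the left? It is one open chain with three double bonds, all drawn trans where that applies: C1-C2 near one end, and the conjugated pair C7-C4 and C5-C3 at the other, with C5 as a methylene end. A bridge of methylene, oxygen and methylene links C2 to C4.

What stands on the right? One molecule again, now with two rings sharing the new C4-C2 bond. The six-membered ring is all carbon and runs C1, C5, C3, C7, C4, C2. The five-membered ring consists of C2, C4 and the bridge.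

And what gets broken? No pair of bonded atoms comes apart. C1-C2 drops to a single bond, as do C5-C3 and C7-C4, and C3-C7 rises to a double bond.

What sits at the reacting atoms? C1 bears a hydroxymethyl group, and C2 and C4 each bear one methylene of the bridge. On the right you see C1, C2 and C4 drawn as stereocentres.

Throughout this class one molecule becomes another; geometries, harmonic frequencies and energies are all computed at B3LYP-D3(BJ)/def2-SVP in the gas phase; both reaction energies are differences between the reactant and the product, each at its lowest located minimum, product side less reactant side; free energies are for ideal gases at 298.15 K, each species at 1 atm. A correction of +7.0 kcal/mol leads from this step's reaction energy of -35.0 kcal/mol in electronic energy to -28.0 kcal/mol in free energy. Of this correction +2.5 kcal/mol is zero-point energy and thermal enthalpy and +4.5 kcal/mol the entropy term. Across all classes, over 14,077 computed steps in which one molecule becomes another (none larger than 26 non-hydrogen atoms), the median correction is 0.0 kcal/mol, four in five from -1.7 kcal/mol to +2.8 kcal/mol; so a step of no known class is estimated by its electronic reaction energy unchanged, with 2.8 kcal/mol as the margin. Narrowed to this class (360 counted steps) the median correction is +7.5 kcal/mol and four in five fall between +6.3 kcal/mol and +9.1 kcal/mol; this step lies inside that range. The finer rule puts the reaction energy in free energy of a further step of the class at its electronic reaction energy plus 7.5 kcal/mol, margin 1.6 kcal/mol, as far as that range reaches from the median; such a margin covers the correction alone and says nothing of how accurate either reaction energy is. Here the rule by the count of molecules leaves -35.0 kcal/mol as it stands, and the calculation gives -28.0 kcal/mol: a gap of 7.0 kcal/mol, outside that rule's margin of 2.8 kcal/mol. The class's rule on this step: -35.0 kcal/mol plus 7.5 kcal/mol gives -27.5 kcal/mol, 0.5 kcal/mol from the computed -28.0 kcal/mol, inside the class's margin of 1.6 kcal/mol; on this step the class's rule is the closer of the two.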